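A: The step as drawn is `C[N:3]1[C:7](=O)[CH2:1][C@@:2]1(C)C1OCCO1>>C[N:3]=[C:7]=O.C[C:2](C1OCCO1)=[CH2:1]`. On the left, N3 carries a methyl group and C7 carries the carbonyl oxygen. C1 is a methylene, and C2 bears a methyl group plus a five-membered ring with two oxygen atoms, attached through the carbon between those oxygens.

B: What about the ring that holds the nitrogen?

A: It has four members as drawn.

B: Which bonds have to change to reach the right-hand side?

A: C1-C7 breaks and C2-N3 breaks. C1-C2 rises to a double bond in the alkene. N3-C7 rises to a double bond in the isocyanate. As drawn, from left to right, this step is a [2+2] cycloreversion of a beta-lactam to an alkene and an isocyanate.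

B: Where do the structures for the energies come from?

A: The saddle point and the minima on both sides were optimised at B3LYP-D3(BJ)/def2-SVP in gas phase. Every other level here is a single point on those structures.

B: Then two questions are open. How high is the saddle point above the reactant, and how far does that number differ from level to level?

A: Start with the level of the structures. What follows is electronic energy at B3LYP-D3(BJ)/def2-SVP in the gas phase, with each barrier counted from the reactant at its lowest located minimum, wherever nothing else is named. The step has to cross a barrier of 53.7 kcal/mol above the reactant at its lowest located minimum, in electronic energy at B3LYP-D3(BJ)/def2-SVP in the gas phase. For the two sides, the calculation finds a 22.6 kcal/mol reaction energy between the separate, relaxed molecules of the two sides, in electronic energy at B3LYP-D3(BJ)/def2-SVP in the gas phase.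

B: What does M06-2X/6-311+G(d,p) say on those structures?

A: The step now shows a barrier of 56.1 kcal/mol above the reactant at its lowest located minimum, in electronic energy at M06-2X/6-311+G(d,p)//B3LYP-D3(BJ)/def2-SVP in the gas phase. The two sides come out with a 22.0 kcal/mol reaction energy between the separate, relaxed molecules of the two sides, in electronic energy at M06-2X/6-311+G(d,p)//B3LYP-D3(BJ)/def2-SVP in the gas phase. Set against B3LYP-D3(BJ)/def2-SVP, M06-2X/6-311+G(d,p)//B3LYP-D3(BJ)/def2-SVP raises the barrier, counted from the reactant at its lowest located minimum, by 2.4 kcal/mol; both barriers are in electronic energy in the gas phase.

B: And ωB97X-D/def2-SVP?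

A: That single point yields a barrier of 62.9 kcal/mol above the reactant at its lowest located minimum, in electronic energy at ωB97X-D/def2-SVP//B3LYP-D3(BJ)/def2-SVP in the gas phase. For the two sides it yields a 28.9 kcal/mol reaction energy between the separate, relaxed molecules of the two sides, in electronic energy at ωB97X-D/def2-SVP//B3LYP-D3(BJ)/def2-SVP in the gas phase. Set against B3LYP-D3(BJ)/def2-SVP, ωB97X-D/def2-SVP//B3LYP-D3(BJ)/def2-SVP raises the barrier, counted from the reactant at its lowest located minimum, by 9.2 kcal/mol; both barriers are in electronic energy in the gas phase.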